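How far does the barrier of this step depend on the kind of calculation, and what do I allow for on the next step of its class?

Start with the drawing: `Brc1ccc(-[c:2]2ccc[c:5]([O:9][CH2:1][CH:10]=[CH2:3])[cH:4]2)cc1>>Brc1ccc([C:2]2=CC=C[C:5](=[O:9])[C@@H:4]2[CH2:3][CH:10]=[CH2:1])cc1`. On the left stands a benzene ring with two substituents. C5 carries the oxygen O9, and O9 carries an allyl chain: the methylene carbon C1, then C10 with one hydrogen, then the terminal methylene carbon C3, with a double bond joining C10 and C3. C2 carries a bromophenyl group, its bromine para to the link between the two rings. C4 bears one hydrogen and lies between C2 and C5, bonded to both, flanked by the two substituted ring positions. The other ring neighbour of C5 is unlabelled and takes no part in the bond changes.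

As drawn, from left to right, this step is a Claisen-type [3,3]-sigmatropic rearrangement of an allyl vinyl or allyl aryl ether, sulfide or amine.

Now the bonds. C4-C3 forms, joining the ring carbon to the terminal end of the allyl chain, and O9-C1 breaks. C5-O9 rises to a double bond and C1-C10 rises to a double bond. C10-C3 drops to a single bond, and in the ring C4-C5 and C2-C4 each drop to a single bond. At the saddle point, six of the seven labelled atoms, C3, C4, C5, O9, C1 and C10, form a ring with a boat shape, and C2-C4 lies outside that ring.

What is new in the product is a cyclohexadienone: a carbonyl group at C5, and at C4 a stereocentre bearing one hydrogen and the allyl chain, now attached through C3 and ending in the methylene carbon C1.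

Both barriers are electronic energies in the gas phase, counted from the reactant at its lowest located minimum, on geometries from B3LYP-D3(BJ)/def2-SVP. At M06-2X/def2-TZVP this step's barrier is 46.1 kcal/mol, at ωB97M-V/def2-TZVP 44.3 kcal/mol: a move by -1.8 kcal/mol. The 2,091 steps of its class computed alike show -1.1 kcal/mol in the median for that change, eight of ten between -1.6 kcal/mol and -0.2 kcal/mol: this step lies under the lower end of that span. Add the class's median to a barrier at M06-2X/def2-TZVP: in eight of ten or more of these steps the sum lay within 0.9 kcal/mol of the barrier at ωB97M-V/def2-TZVP; on a next step of the class allow for as much. On this step itself 46.1 kcal/mol with the median added gives 45.0 kcal/mol, 0.7 kcal/mol from the 44.3 kcal/mol at ωB97M-V/def2-TZVP: within that allowance.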